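The forecaster in this case had the structures, the list of bonds that change, the level and the medium, and it had none of the numbers of the calculation. The reaction as drawn is `FC(F)(F)c1cccc([C:7]([CH:2]=[C:6]=[O:10])=[O:1])c1.CO[C:5]#[CH:9]>>CO[c:5]1[o:1][c:7](-c2cccc(C(F)(F)F)c2)[cH:2][c:6](=[O:10])[cH:9]1`. The step drawn here, read from left to right, is a [4+2] cycloaddition of an alpha-oxoketene with an alkyne to a 4H-pyran-4-one. Partner A is `[O:10]=[C:6]=[CH:2][C:7](=[O:1])c1cccc(C(F)(F)F)c1`, which bears O1, C2, C6, C7 and O10, and partner B is `[CH:9]#[C:5]OC`, which bears C5 and C9.

The drawing can be read atom by atom. In partner A, O1 is the carbonyl oxygen on C7, and C7 carries the aryl ring with its trifluoromethyl group. C7 is joined to C2, and C2 is joined to the ketene carbon C6, which bears O10. In partner B the methoxy group stands on C5, and C9 is the terminal carbon of the triple bond. Two bonds form, O1-C5 and C6-C9. The product carries a six-membered ring.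

The forecaster reasoned that the methoxy group would feed electron density through the triple bond onto C9. It reasoned that C5 could carry positive charge as an oxygen-stabilised cation. To the forecaster, the central ketene carbon C6 should be the most electrophilic site of partner A. The forecaster thought the aryl ketone and the trifluoromethyl group would raise that electrophilicity further. The forecaster expected C9 to reach C6 first and O1 to close onto C5 only as the system slid toward the product. It expected C6-C9 to be noticeably shorter than O1-C5 at the saddle point. The forecaster concluded that the step should be strongly exergonic, and it judged that the transition state should lie early. The forecaster reasoned that a good nucleophile meeting an activated ketene should set the height of the barrier above the preformed complex, and it put a figure on that climb.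

The calculated path terminates in C6-C9 measuring 1.46 Å at the product end of the path and O1-C5 measuring 1.35 Å. The optimised saddle point has C6-C9 measuring 2.11 Å at the transition state, and the forecast of 2.20 Å for C6-C9 came out 0.09 Å too long, which counts as a hit. For the other forming bond, the same structure has O1-C5 measuring 2.67 Å. The forecast of 2.70 Å for O1-C5 came out 0.03 Å too long, which counts as a hit.

The next question is how far the bonds have come, and here bond orders are Wiberg bond orders in the IAO basis and charges are IAO charges, at B3LYP-D3(BJ)/def2-SVP. The saddle point carries a bond order of 0.30 for C6-C9 at the transition state and a bond order of 0.02 for O1-C5. Within partner A the same structure has a bond order of 1.18 for C7-C2, a bond order of 1.64 for O1-C7 and a bond order of 1.46 for C2-C6. Measured against the whole path, C6-C9 has made 27% of its change in bond order, and O1-C5 has made 2% of its change in bond order. On average the two forming bonds stand at 15% of their change in bond order. The blind forecast that the transition state would be early holds: the transition state is early. Along the path the bonds change in one stage. As for the sequence, along the path C6-C9 changes before O1-C5.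

Between the partners, partner B has given up 0.24 e of charge at the transition state, and partner A has taken up 0.24 e of charge at the transition state. The frontier orbitals of the separate molecules give a matching comparison: the gap from the HOMO of partner B to the LUMO of partner A at B3LYP-D3(BJ)/def2-SVP, 4.4 eV, is smaller than the gap from the HOMO of partner A to the LUMO of partner B at B3LYP-D3(BJ)/def2-SVP, 8.7 eV.

The energies remain, and for them barriers are counted from the complex of the two partners; unless something else is named they are given in free energy (low modes after Grimme, 1 atm), in the gas phase, at ωB97M-V/def2-TZVP//B3LYP-D3(BJ)/def2-SVP. On the cost of reshaping the two molecules, the electronic distortion energy of partner B at B3LYP-D3(BJ)/def2-SVP in the gas phase, 5.1 kcal/mol, is smaller than that of partner A, 15.9 kcal/mol. Opposite these costs stands an electronic interaction energy of -18.5 kcal/mol between the two distorted partners at the transition state at B3LYP-D3(BJ)/def2-SVP in the gas phase. The step as a whole comes to a reaction energy of -56.1 kcal/mol in free energy (low modes after Grimme, 1 atm) between the minima at the two ends of the path at ωB97M-V/def2-TZVP//B3LYP-D3(BJ)/def2-SVP in the gas phase. With the levels set side by side, the barrier in free energy (low modes after Grimme, 1 atm) above the complex of the two partners in the gas phase, always with the saddle point and the minima on both sides as optimised at B3LYP-D3(BJ)/def2-SVP, comes to 11.1 kcal/mol at B3LYP-D3(BJ)/def2-SVP, 14.8 kcal/mol at M06-2X/6-311+G(d,p), 10.4 kcal/mol at PBE0-D3(BJ)/def2-SVP, 11.3 kcal/mol at PBE0-D3(BJ)/def2-TZVP and 16.0 kcal/mol at ωB97M-V/def2-TZVP. The blind forecast of 14.0 kcal/mol for the barrier in free energy (low modes after Grimme, 1 atm) above the complex of the two partners at ωB97M-V/def2-TZVP//B3LYP-D3(BJ)/def2-SVP in the gas phase came out 2.0 kcal/mol too low, which counts as a hit.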